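In `CC(C)(C)OC(=O)[C@H:3]([C:6]#[CH:5])[O:7][S:4]C>>CC(C)(C)OC(=O)[CH:3]=[C:6]=[CH:5][S@@:4](C)=[O:7]`, the new bond to make is C5-S4, and the bond that breaks is C3-O7. The reactant is a single molecule and the product is its isomer, so every atom on the left reappears on the right and nothing arrives from outside.

What stands at each of these atoms at the start? C3 carries one hydrogen, the tert-butyl ester group, O7 and C6. C6 is the inner carbon of the alkyne, and C5 is its terminal carbon with one hydrogen. O7 links C3 to S4, and S4 carries the methyl group. The drawn stereo mark stands at C3 in the reactant and at S4 in the product.

What becomes of the bonds between the carbons? With O7 gone from C3 and with C5 joined to S4, the three carbons form a chain of cumulated double bonds. C6-C3 rises to a double bond. C5-C6, a triple bond as drawn, drops to a double bond. The product therefore holds an allene, with the ester group on C3 and the sulfur on C5.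

And the sulfur? O7 stays on S4, and O7-S4 rises to a double bond. S4 keeps the methyl group and gains C5 as a neighbour, so it ends with three neighbours where it began with two, and the product is a sulfoxide.

Which atoms make up the saddle point? At the transition state the reacting atoms C3, C6, C5, S4 and O7 form a ring of five atoms, and the ester carbonyl group is s-trans to the forming C6-C3 double bond. C5-S4 and C3-O7 are both edges of that ring. The ester group and the methyl group are substituents on it.

How high is this saddle point?

Energies are electronic, at B3LYP-D3(BJ)/def2-SVP; the barrier is counted from the minimum at the reactant end of the path; each number in a solvent rests on single points at the gas-phase geometries and is set against the gas phase; 0.5 kcal/mol or less counts as about the same. For this rearrangement the calculation finds a barrier of 19.2 kcal/mol in the gas phase.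

In the conductor-like model acetonitrile leaves the barrier unchanged to the tenth of a kcal/mol and toluene raises it by 0.1 kcal/mol: both count as about the same as in the gas phase. In SMD acetonitrile lowers the barrier by 0.3 kcal/mol and toluene lowers it by 0.5 kcal/mol: both count as about the same as in the gas phase. The two continuum models part most for toluene: SMD gives a barrier 0.6 kcal/mol lower than the conductor-like model.

By charge is meant the IAO charge. The labelled atoms are C3, C6, C5, S4 and O7 as drawn: at them C5-S4 forms, C3-O7 breaks, C6-C3 and O7-S4 rise to double bonds, and C5-C6 drops from a triple to a double bond. Signs aside, the labelled atoms bear 0.49 e more charge at the transition state than at the reactant end of the path. In every 100 steps computed alike whose labelled atoms bear over 0.10 e more charge, signs aside, at the transition state, acetonitrile in the conductor-like model lowers the barrier in 64, raises it in 16 and leaves it about the same in 20: this step belongs to the 20 with about the same barrier; in SMD acetonitrile leaves this step's barrier about the same.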